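On seeing the structures, the forecaster pictured a methyl group held between two carbons at once. The drawn reaction is `C[C:2]#[C:5][NH:9][CH2:6][CH3:1]>>C[C:2](=[C-:5][NH+:9]=[CH2:6])[CH3:1]`. In the reactant `C[C:2]#[C:5][NH:9][CH2:6][CH3:1]`, the methyl carbon C1 is bonded to the methylene carbon C6, which is bonded to N9; N9 is bonded to C5, and C5 is joined to C2 by a triple bond. In the product `[CH2:6]=[NH+:9][C-:5]=[C:2](C)[CH3:1]`, C1 is bonded to C2, C5 carries a formal negative charge and N9 a formal positive one. Between the two pictures C1-C2 forms and C6-C1 breaks. The reacting atoms C1, C2, C5, N9 and C6 make up a ring of five atoms at the saddle point.

The forecaster reasoned that a methyl group bonded in part to two carbons in a tight ring would be costly to hold. It reasoned that the nitrogen lone pair would feed the emerging double bond to C6, and that the triple bond would take up the migrating group. The forecaster judged that a product with separated charges should lie above the reactant, and that the transition state should therefore look like the product. On both counts it expected the barrier to be high. From the supposed late character the forecaster inferred that the forming bond should already be fairly short, while the breaking bond was expected to be stretched beyond a normal single bond. The forecaster pictured the methyl group as slightly closer to its destination than to its origin.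

Geometry is the natural place to begin. The calculation places C1-C2 at 2.14 Å and C6-C1 at 2.30 Å at the transition state. For what follows on bonding, charges are IAO charges and bond orders are Wiberg bond orders in the IAO basis, at B3LYP-D3(BJ)/def2-SVP on the data set's geometries. The calculation gives C1-C2 with a bond order of 0.46 at the transition state and C6-C1 with a bond order of 0.43. The two bonds of the frame that change in bond order appear as C5-C2 with a bond order of 2.26 and C6-N9 with a bond order of 1.34. On the share of the change that each has made: C1-C2 has made 46% of its change in bond order, and C6-C1 has made 59% of its change in bond order. As an average, the two forming and breaking bonds have made 53% of their change in bond order on average. The migrating carbon carries, by the calculation, -0.52 e on C1.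

The question of height comes next, and a convention is needed: what follows is electronic energy at B3LYP-D3/TZVP in the gas phase wherever nothing else is named, with each barrier counted from the reactant as the data set optimised it on its own. The energies are the RGD1 data set's own, at B3LYP-D3/TZVP; the set assigned the saddle point to this reaction with a trained classifier and reports no path followed from it at a DFT level; bond orders and charges are ours, at B3LYP-D3(BJ)/def2-SVP on the data set's geometries. For the forward direction the calculation gives a barrier of 85.6 kcal/mol in electronic energy at B3LYP-D3/TZVP in the gas phase (above the reactant as the data set optimised it on its own). For the balance of the two sides it gives a reaction energy of 28.8 kcal/mol in electronic energy at B3LYP-D3/TZVP in the gas phase (between the molecules of the two sides, each as the data set optimised it on its own). For the way back it gives a reverse barrier of 56.8 kcal/mol in electronic energy at B3LYP-D3/TZVP in the gas phase (above the product as the data set optimised it on its own).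

The verdicts can now be taken item by item. On the forming bond, the blind forecast of 2.10 Å for C1-C2 at the transition state came out 0.04 Å too short, which counts as a hit. On the breaking bond, the forecast of 2.22 Å for C6-C1 came out 0.08 Å too short, which counts as a hit. On the position of the saddle point, the blind forecast that the transition state would be late does not hold: the saddle point is central. On the height, the blind forecast of 62.0 kcal/mol for the barrier in electronic energy at B3LYP-D3/TZVP in the gas phase (above the reactant as the data set optimised it on its own) came out 23.6 kcal/mol too low.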